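Which bonds between the labelled atoms have to be made and broken in `COc1cccc([C:2]2=[CH:9][C:7](=O)[CH2:8]2)c1>>COc1cccc([C:2]([CH:9]=[C:7]=O)=[CH2:8])c1`?

As drawn, from left to right, this step is an electrocyclic ring opening of a cyclobutenone to a vinylketene.

The molecule on the left is a ring of four carbons, one of them a ketone carbon, with one ring double bond and an aryl substituent on the ring. That aryl group is a phenyl ring with a methoxy group meta to its point of attachment. C7 is the ketone carbon, bonded to its oxygen and to the ring atoms C8 and C9. C8 is a methylene carbon between C7 and C2. C9 carries one hydrogen and is double-bonded to C2, and C2 carries the aryl group. The single bond C7-C8 breaks, which opens the ring. C7-C9 rises to a double bond, C2-C8 rises to a double bond, and C9-C2 drops to a single bond. No atom pair joins that was apart on the left. The molecule on the right is an open chain in which C7 is the central carbon of the ketene unit, flanked by the oxygen and C9. C8 is a methylene end on C2, and C2 bears the aryl group beside it.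

The comparison is of electronic energies in the gas phase; by reaction energy is meant the difference between the reactant and the product, each at its lowest located minimum; only the level of the energy changes: the geometries are those of B3LYP-D3(BJ)/def2-SVP.

From B3LYP-D3(BJ)/def2-SVP to B3LYP-D3(BJ)/def2-TZVP this step's reaction energy goes from 0.3 kcal/mol to -1.6 kcal/mol; the shift is -1.9 kcal/mol; so the reaction energy changes sign with the level.

Over 919 counted steps of this class, the median shift is -1.8 kcal/mol and eight of ten fall between -2.9 kcal/mol and -0.7 kcal/mol; among those counted, this step lies inside that span.

As to a further step of the class, the class's rule gives its reaction energy at B3LYP-D3(BJ)/def2-TZVP as the one at B3LYP-D3(BJ)/def2-SVP less 1.8 kcal/mol, usually to within 1.1 kcal/mol (how far the span above reaches from its median); what the margin covers is the shift's spread among the counted steps, not the error of either level.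

Worked on this step, 0.3 kcal/mol less 1.8 kcal/mol makes -1.5 kcal/mol; the calculation at B3LYP-D3(BJ)/def2-TZVP has -1.6 kcal/mol, 0.1 kcal/mol away, inside the margin.

How often such an estimate holds was counted on some computed cases of the class; for further cases it may hold less often.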